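What sits on the reacting atoms before anything moves? The drawing is `C/[CH:5]=[N+:1](/C)[O-:9].c1cc(C[C:2]#[CH:3])co1>>C[C@H:5]1[N:1](C)[O:9][C:2](Cc2ccoc2)=[CH:3]1`. C5 carries a methyl group and a hydrogen and is double-bonded to N1, which bears a second methyl group and the negatively charged O9. C3 is the alkyne end with its hydrogen. C2 carries a methylene group, and that methylene links the triple bond to a furan ring.

Which bonds must change? C5-C3 forms and O9-C2 forms, so a ring of five atoms closes. C5-N1 drops to a single bond, and C3-C2 is drawn as a double bond on the right. The step drawn here, read from left to right, is a 1,3-dipolar cycloaddition of a nitrone to an alkyne.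

What could one foresee from these structures alone? The forecaster judged the alkyne unactivated. It reasoned that the furylmethyl group was a simple alkyl substituent with no conjugation to the triple bond. Such a group should not change the frontier-orbital match much. The barrier should then be of the size usual for nitrone additions to unactivated triple bonds, above that for activated ones. The forecaster expected a clearly negative reaction energy. Two pi bonds traded for two sigma bonds should pay for that. It thought the lost delocalization of the nitrone would temper the gain. The double bond inside the new ring should temper it further.

Any barrier needs its terms stated: the setting, unless another is named: electronic energy, ωB97M-V/def2-TZVP//B3LYP-D3(BJ)/def2-SVP, the gas phase, with a barrier measured from the separated molecules. How high, then, is the climb? The calculation arrives at a barrier of 13.3 kcal/mol at ωB97M-V/def2-TZVP//B3LYP-D3(BJ)/def2-SVP in the gas phase, in electronic energy, above the separated molecules. The blind forecast of 19.0 kcal/mol for the barrier in electronic energy above the separated molecules at ωB97M-V/def2-TZVP//B3LYP-D3(BJ)/def2-SVP in the gas phase came out 5.7 kcal/mol too high.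

How firm is that figure under a change of level? With the saddle point and the minima on both sides kept as optimised at B3LYP-D3(BJ)/def2-SVP, the barrier in electronic energy above the separated molecules in the gas phase comes to 7.5 kcal/mol at B3LYP-D3(BJ)/def2-SVP, 6.5 kcal/mol at PBE0-D3(BJ)/def2-SVP, 14.3 kcal/mol at ωB97X-D/6-311+G(d,p), 10.5 kcal/mol at ωB97X-D/def2-SVP and 13.3 kcal/mol at ωB97M-V/def2-TZVP. What is each shift against the geometry's own level? With B3LYP-D3(BJ)/def2-SVP as the reference, ωB97X-D/def2-SVP//B3LYP-D3(BJ)/def2-SVP gives a barrier, counted from the separated molecules, that is 3.0 kcal/mol higher, in electronic energy in the gas phase. With B3LYP-D3(BJ)/def2-SVP as the reference, ωB97X-D/6-311+G(d,p)//B3LYP-D3(BJ)/def2-SVP gives a barrier, counted from the separated molecules, that is 6.8 kcal/mol higher, in electronic energy in the gas phase.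

Where does the step lead? The blind forecast of -38.0 kcal/mol for the reaction energy in electronic energy between the separate, relaxed molecules of the two sides at ωB97M-V/def2-TZVP//B3LYP-D3(BJ)/def2-SVP in the gas phase came out 13.4 kcal/mol too high. The step ends with a -51.4 kcal/mol reaction energy at ωB97M-V/def2-TZVP//B3LYP-D3(BJ)/def2-SVP in the gas phase, in electronic energy, between the separate, relaxed molecules of the two sides. Its path shows a -42.8 kcal/mol reaction energy at ωB97M-V/def2-TZVP//B3LYP-D3(BJ)/def2-SVP in the gas phase, in electronic energy, between the minima at the two ends of the path. The geometry's own level yields a -40.1 kcal/mol reaction energy at B3LYP-D3(BJ)/def2-SVP in the gas phase, in electronic energy, between the minima at the two ends of the path.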